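`C[C:9](C)=[CH:1][N+](=O)[O-].Fc1c(F)c(F)c([C:10](=[O:2])[O:3][OH:6])c(F)c1F>>C[C:9]1(C)[C@@H:1]([N+](=O)[O-])[O:6]1.Fc1c(F)c(F)c([C:10]([OH:2])=[O:3])c(F)c1F`

`C[C:9](C)=[CH:1][N+](=O)[O-].Clc1ccc([C:10](=[O:2])[O:3][OH:6])cc1>>C[C:9]1(C)[C@H:1]([N+](=O)[O-])[O:6]1.Clc1ccc([C:10]([OH:2])=[O:3])cc1`

The two reactions drawn here belong to one class: read from left to right, each is an epoxidation of an alkene by a peracid (the Prilezhaev reaction).

What stays the same in both reactions is the alkene and the peroxy acid function. In the alkene, C9 carries two methyl groups and a double bond to C1, and C1 carries one hydrogen and a nitro group. In the peracid of the pentafluorophenyl member and of the 4-chlorophenyl member alike, C10 is double bonded to O2 and single bonded to O3, O3 is bonded to O6, and O6 carries H6. The bond changes are shared by both members. C9-O6 forms and C1-O6 forms, and C9-C1 drops to a single bond. O6-O3 breaks and O6-H6 breaks, while H6-O2 forms. C10-O2 drops to a single bond, and O3-C10 rises to a double bond. The one group that differs is the aryl ring on C10. The pentafluorophenyl member has fluorine on all five open ring positions; the 4-chlorophenyl member has chlorine on the ring position opposite C10 and hydrogen on the other four. This ring stands on an atom that neither forms nor breaks a bond in the drawing, though both its bonds to oxygen change order, and that atom is next to O3, which loses O6. One product of each reaction is the same epoxide, a three-membered ring with two methyl groups on one carbon and the nitro group on the other. The second product is the carboxylic acid of the member, with the former H6 on O2.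

Both members' barriers are counted from the separated molecules; a gap is called only where it is larger than 1.0 kcal/mol; one set of geometries, from the gas phase, serves both media; the barriers are given in electronic energy, all of them at B3LYP-D3(BJ)/def2-SVP. In the gas phase the calculation gives 13.1 kcal/mol for the pentafluorophenyl member and 14.7 kcal/mol for the 4-chlorophenyl member: the two lie 1.6 kcal/mol apart, and the pentafluorophenyl member has the lower barrier. In a conductor-like polarizable continuum model of acetonitrile the barrier is 11.5 kcal/mol for the pentafluorophenyl member and 13.9 kcal/mol for the 4-chlorophenyl member; between the two lies a gap of 2.4 kcal/mol, the pentafluorophenyl member being the lower. Between the gas phase and the conductor-like model of acetonitrile the two barriers move by -1.6 kcal/mol (the pentafluorophenyl member) and -0.8 kcal/mol (the 4-chlorophenyl member); the gap, the 4-chlorophenyl member's barrier less the pentafluorophenyl member's, goes from +1.6 kcal/mol to +2.4 kcal/mol: a move of 0.8 kcal/mol. For the 539 pairs counted in this class, which 397 reactions make up, the sizes of the moves have these medians: 1.7 kcal/mol for a barrier, 0.5 kcal/mol for a gap; for eight of ten gaps the move is 1.3 kcal/mol or less; counted over the 380 pairs whose gap is called in the gas phase: the same order in the conductor-like model of acetonitrile in 320, the other order in 3, too close to call in 57; the count takes in this pair too. Turning to a further pair of the class, the gap in the conductor-like model of acetonitrile is usually found within 1.3 kcal/mol of the gap in the gas phase; the barriers themselves move at least twice as far: 1.7 kcal/mol in the median against 0.5 kcal/mol; these numbers leave aside how near the continuum model comes to the truth. For this pair the gap's move is 0.8 kcal/mol: within the 1.3 kcal/mol that covers eight cases of ten; the pentafluorophenyl member has the lower barrier in the gas phase and in the conductor-like model of acetonitrile alike: the order holds.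

How often such an estimate holds was counted on some computed cases of the class; for further cases it may hold less often.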